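How high is the barrier in this molecule? Start with the drawing: `O=C1Nc2ccc(Cl)cc2S(=O)(=O)N1[CH2:6][CH:9]1[CH2:1][CH2:4][N:7]([C:2](N(C2CCCCCC2)C2CC2)=[O:3])[CH2:8][CH2:5]1`

The neural network potential OrbMol v2 gave both energies and geometries. The moving atoms, C4-C1-C9-C5-C8-N7, form the saturated ring at the right of the drawing. No bond forms or breaks: this is a piperidine ring passing out of its chair. N7 carries the carbonyl carbon C2, which also holds a nitrogen bearing a cycloheptyl and a cyclopropyl group, while C9 carries the methylene C6, which leads to a chlorinated benzo-fused ring with a sulfonyl group. In the chair, C6 on C9 is equatorial. A chair lies at the start and a twist-boat at the end.

The forecaster, given only the drawing and the motion, began from the familiar cost of leaving a chair, with eclipsing building along the ring's carbon-carbon bonds at the top of the path and part of it released in the twist-boat. N7 looked almost planar to the forecaster, its lone pair delocalised into the carbonyl group, and that local flattening seemed to remove some torsional strain and trim the cost a little below that of a plain carbocycle. The forecaster also weighed the contacts of O3 or the bulky amino group with C4 and C8, and judged that they changed little on reaching the twist-boat. The side chain at C9 seemed able to stay roughly pseudo-equatorial and pay no large steric penalty, while the sulfonyl bicycle could rotate away on its tether through C6. Any fold toward the cycloheptyl group looked like a small gain in both forms that mostly cancelled. The forecaster therefore expected a barrier slightly below the carbocyclic value and a twist-boat moderately above the chair.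

The zero is the starting minimum, with gas-phase electronic energy. The ring makes a climb of 8.4 kcal/mol to the saddle point. The barrier rests on one initial conformer. The forecast of 10.3 kcal/mol for the barrier lay 1.9 kcal/mol too high. The end lies 3.2 kcal/mol above the start. The guess of 4.6 kcal/mol for the end minus the start turned out 1.4 kcal/mol too high. The ring also has a return barrier of 5.2 kcal/mol. The potential mimics ωB97M-V in def2-TZVPD. Now follow the atoms along the path. At the transition state the total of the bond angles around N7 comes to 348°; it is about 360° in the chair and about 350° in the twist-boat. In the chair the total pucker of the ring is 0.55 Å, at the saddle point 0.58 Å, in the twist-boat 0.75 Å. The tilt about C2-N7, counted from flat, measures about 0° in the transition structure. The step stops short of the other chair, which was not computed.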